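`CN(C)[C:6]([O:1][C@H:4](C#N)[CH:9]=[CH2:3])=[CH2:8]`

The dimethylamino group sits on C6 and the cyano group on C4 in `CN(C)[C:6]([O:1][C@H:4](C#N)[CH:9]=[CH2:3])=[CH2:8]>>CN(C)[C:6](=[O:1])[CH2:8][CH2:3]/[CH:9]=[CH:4]/C#N`. Noting the reactant down as an ether: O1 joins C6 to C4. Besides the dimethylamino group and O1, C6 carries a double bond to C8, a bare methylene end. C4 is a stereogenic carbon with one hydrogen. Next to it stands C9, also with one hydrogen and doubly bonded to C3, another methylene end. Read along the chain, the reacting atoms run O1, C4, C9, C3, C8, C6, back to O1 through the ether link.

In the same step, C8-C3 forms between the two methylene ends and O1-C4 breaks; the six reacting atoms make a ring, boat-shaped at the saddle point. The product is an open-chain amide. C6-O1 rises to a double bond, leaving C6 as the amide carbonyl carbon. C8-C6 drops to a single bond, and C8 and C3 are now linked methylene groups. C9-C3 drops to a single bond and C4-C9 rises to a double bond, leaving C4 an alkene carbon bearing the cyano group and one hydrogen.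

Of this reaction's class 42 reactions are computed by us and summarised on a card (the numbers of one class's reactions, counted together); each is, as drawn, a Claisen-type [3,3]-sigmatropic rearrangement of an allyl vinyl or allyl aryl ether, sulfide or amine; they all start from an allyl vinyl ether with a group on its oxygen-bearing allyl carbon and a methoxy or dimethylamino group on its oxygen-bearing vinyl carbon; where a reaction has more than one path, the card counts the one that passes through a boat-shaped saddle point and forms the new stereogenic double bond in the (E) form. Electronic energies throughout, at ωB97M-V/def2-TZVP//B3LYP-D3(BJ)/def2-SVP in the gas phase; barriers are measured from the minimum at the reactant end of the path. Eight of ten barriers of the card lie between 18.3 kcal/mol and 24.9 kcal/mol; the median is 22.8 kcal/mol. The card's test on itself: each member is left out in turn and given the median of the others; the mean absolute error is 2.0 kcal/mol, and 60% of the estimates lie within two kcal/mol. For this reaction the estimate, the median of the other members, is 22.9 kcal/mol. This reaction's own calculation finds a barrier of 22.5 kcal/mol. Against the card's middle eight tenths this barrier lies inside the span. The estimate stands 0.4 kcal/mol too high, which is smaller than the 2.0 kcal/mol that the card errs by on the mean. At the saddle point, C8-C3 measures 2.50 Å to 2.76 Å in eight of ten of the card's reactions, 2.61 Å by the card's estimate and 2.60 Å in the calculation; O1-C4 measures 1.86 Å to 1.93 Å in eight of ten of the card's reactions, 1.88 Å by the card's estimate and 1.87 Å in the calculation.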